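Question: for the step `Cl/[CH:8]=[CH:3]/[CH:7]=[CH2:1].CC[C:6](C=O)=[CH2:4]>>CC[C@@:6]1(C=O)[C@H:8](Cl)[CH:3]=[CH:7][CH2:1][CH2:4]1`, how high is the barrier, and how far does that number differ from level to level on one set of geometries?

The ring of atoms in which the bonds change is, at the saddle point, a ring of six: C1, C7, C3, C8, C6 and C4. As drawn, from left to right, this step is a Diels-Alder reaction. The first reactant is a chain of four carbons, with C1 as its methylene end and the chlorine on C8. In the second reactant, C4 is the methylene end of a double bond to C6, and C6 carries the formyl and ethyl groups. C1-C4 and C8-C6 form in the same step. C7-C3 rises to a double bond, while C1-C7, C3-C8 and C4-C6 each drop to a single bond. The drawn product is a six-membered carbocycle with the chlorine on C8 and with the formyl and ethyl groups on C6. The transition state is endo, with the formyl group as the reference group, and s-cis.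

The saddle point and the minima on both sides were optimised at B3LYP-D3(BJ)/def2-SVP, and every other level here is a single point on those geometries. Two questions remain open: how high is the barrier, and what energy separates the two sides of the step? Energies are given in electronic energy at B3LYP-D3(BJ)/def2-SVP in the gas phase and a barrier is counted from the separated molecules, unless something else is named. For this saddle point the calculation gives a barrier that comes to 10.1 kcal/mol in electronic energy above the separated molecules at B3LYP-D3(BJ)/def2-SVP in the gas phase. The step as a whole comes with a reaction energy that comes to -41.0 kcal/mol in electronic energy between the separate, relaxed molecules of the two sides at B3LYP-D3(BJ)/def2-SVP in the gas phase.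

The other levels now follow, one functional after another, beginning with the name closest to that of the geometry's own level. The same saddle point carries a barrier that comes to 21.1 kcal/mol in electronic energy above the separated molecules at B3LYP/def2-SVP//B3LYP-D3(BJ)/def2-SVP in the gas phase. With B3LYP-D3(BJ)/def2-SVP as the reference, B3LYP/def2-SVP//B3LYP-D3(BJ)/def2-SVP gives a barrier, counted from the separated molecules, that is 11.0 kcal/mol higher, in electronic energy in the gas phase. For the two sides, the calculation yields a reaction energy that comes to -29.5 kcal/mol in electronic energy between the separate, relaxed molecules of the two sides at B3LYP/def2-SVP//B3LYP-D3(BJ)/def2-SVP in the gas phase.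

A different functional on the same basis set comes next, and with it stands a barrier that comes to 8.6 kcal/mol in electronic energy above the separated molecules at PBE0-D3(BJ)/def2-SVP//B3LYP-D3(BJ)/def2-SVP in the gas phase. With B3LYP-D3(BJ)/def2-SVP as the reference, PBE0-D3(BJ)/def2-SVP//B3LYP-D3(BJ)/def2-SVP gives a barrier, counted from the separated molecules, that is 1.5 kcal/mol lower, in electronic energy in the gas phase. The two sides are then separated by a reaction energy that comes to -50.4 kcal/mol in electronic energy between the separate, relaxed molecules of the two sides at PBE0-D3(BJ)/def2-SVP//B3LYP-D3(BJ)/def2-SVP in the gas phase.

The remaining level differs from the geometry's own in both functional and basis set, and it assigns the saddle point a barrier that comes to 17.2 kcal/mol in electronic energy above the separated molecules at M06-2X/def2-TZVP//B3LYP-D3(BJ)/def2-SVP in the gas phase. With B3LYP-D3(BJ)/def2-SVP as the reference, M06-2X/def2-TZVP//B3LYP-D3(BJ)/def2-SVP gives a barrier, counted from the separated molecules, that is 7.1 kcal/mol higher, in electronic energy in the gas phase. The whole step there has a reaction energy that comes to -39.7 kcal/mol in electronic energy between the separate, relaxed molecules of the two sides at M06-2X/def2-TZVP//B3LYP-D3(BJ)/def2-SVP in the gas phase.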